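Which groups sit on or next to the reacting atoms? They can be read off the reaction as drawn: `O=C1C=C(Cl)C(=O)[CH:6]=[CH:9]1.C[C:2](=[O:7])[O:5][OH:8]>>O=C1C=C(Cl)C(=O)[C@H:6]2[C@@H:9]1[O:8]2.C[C:2]([OH:7])=[O:5]`. The step drawn here, read from left to right, is an epoxidation of an alkene by a peracid (the Prilezhaev reaction).

What is the alkene here? It is chloro-para-benzoquinone, `O=C1[CH:9]=[CH:6]C(=O)C(Cl)=C1`, a six-membered ring with two carbonyl groups opposite each other and two ring double bonds. The double bond that reacts joins C6 and C9. Each of these two carbons carries one hydrogen, and each is bonded to one of the two ring carbonyl carbons.

Where does the chlorine stand? It stands on neither C6 nor C9. It sits on the other ring double bond. The carbonyl carbon bonded to C6 has the chlorine-bearing carbon as its other ring neighbour. The carbonyl carbon bonded to C9 has as its other ring neighbour the carbon of that double bond that carries a hydrogen.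

What does the peracid bring? It is peracetic acid, `C[C:2](=[O:7])[O:5][OH:8]`. C2 bears the methyl group, is double-bonded to O7 and single-bonded to O5. O5 is joined to O8, and O8 carries H8. The chain from C2 through O5 to O8 holds the oxygen-oxygen bond, and O8 is the oxygen that passes to the alkene.

Which bonds form and which break? Three bonds form: C9-O8 and C6-O8 on the alkene, and H8-O7 on the peracid. Two bonds break: O8-H8 and O8-O5. Three further bonds change in the same step. C9-C6 drops to a single bond, C2-O7 drops to a single bond, and O5-C2 rises to a double bond.

What comes out? One product is the epoxide `O=C1C=C(Cl)C(=O)[C@@H:6]2[O:8][C@H:9]12`, in which a three-membered ring of two carbons and one oxygen is fused to the six-membered ring. O8 now bridges C6 and C9, each of which keeps its hydrogen, while both carbonyl groups, the chlorine and the remaining ring double bond stay as they were. The other product is acetic acid, `C[C:2](=[O:5])[OH:7]`, where C2 bears the methyl group, O5 is the carbonyl oxygen, and O7 carries the former H8.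

Counted from the complex of the two partners, the energies are electronic, at B3LYP-D3(BJ)/def2-SVP in the gas phase; how far a bond has come is measured by the share made of its change in Wiberg bond order from end to end of the path. 27.1 kcal/mol is the barrier, -43.8 kcal/mol the reaction energy. The saddle point in numbers: C9-O8 1.94 Å (bond order 0.39), C6-O8 2.01 Å (bond order 0.35), H8-O7 1.43 Å (bond order 0.26), O8-H8 1.07 Å (bond order 0.60) and O8-O5 1.88 Å (bond order 0.48). There the several forming and breaking bonds have come 36% of their way on the mean; in its class, 120 steps computed alike, the median is 28% and eight of ten lie between 23% and 32%: this step lies over the upper end of that span. Halved at the median of their reaction energies, -52.6 kcal/mol, these steps show a median of 27% at the saddle points of the more downhill half and of 29% in the other half: in this class the bonds have come less far at the saddle points of the more downhill steps; this step is of the less downhill half. Three classes, computed alike and ordered by their median reaction energies, each with that median and, behind it, the median of how far the bonds have come at its saddle points: this step's own class, 120 steps: -52.6 kcal/mol, 28%; 90 steps of the kind a Wolff rearrangement: -23.2 kcal/mol, 40%; 34 steps of the kind a [2+2] cycloreversion of a beta-lactam to an alkene and an isocyanate: +13.8 kcal/mol, 66%. In this step's class the bonds have come within 5 points of the class's median in eight of ten or more of the steps: so much to allow for on a next step of the class; less far the more downhill that next step is. At the more reliable ωB97M-V/def2-TZVP the median reaction energy for the Wolff rearrangement would be about -33 kcal/mol in place of -23.2 kcal/mol.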